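Start with what the drawing shows: `N#CC[N:5]=[N+:4]=[N-:9].CC(=O)C1=CC(=O)[CH:2]=[CH:6]C1=O>>CC(=O)C1=CC(=O)[C@@H:2]2[N:9]=[N:4][N:5](CC#N)[C@@H:6]2C1=O`. C2 and C6 each carry one hydrogen, and each sits next to a ring carbonyl group. The carbonyl group next to C6 joins the ring carbon that bears the acetyl group. In the azide, N5 carries the cyanomethyl group, N4 is the central atom and N9 the free end.

As drawn, from left to right, this step is a 1,3-dipolar cycloaddition of an azide to an alkene.

What must change? The new bonds N5-C6 and N9-C2 close a five-membered ring on the six-membered one, and C6-C2 and N4-N5 each drop to a single bond.

What should the climb be? The forecaster reasoned that the carbonyl groups and the acetyl group would make the lowest empty orbital of the alkene very low in energy. It reasoned that the azide would react chiefly through its occupied orbital across a small gap. The forecaster expected minimal resistance to the approach and a nearly synchronous transition state, with a barrier below that of an azide adding to a plain alkene. And the overall energy change? The forecaster argued that turning two pi bonds into two sigma bonds should release energy. The forecaster expected some of that gain to be lost with the conjugation of C6-C2 and with the weak nitrogen array of the product. The forecaster expected a clearly exothermic balance.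

Before any number can be trusted, one has to know what it counts and from where. Energies are given in electronic energy at ωB97M-V/def2-TZVP//B3LYP-D3(BJ)/def2-SVP in the gas phase and a barrier is counted from the separated molecules, unless something else is named.

How high is the saddle point, then? The calculation arrives at a barrier of 15.5 kcal/mol in electronic energy above the separated molecules at ωB97M-V/def2-TZVP//B3LYP-D3(BJ)/def2-SVP in the gas phase. On that height, the blind forecast of 17.0 kcal/mol for the barrier in electronic energy above the separated molecules at ωB97M-V/def2-TZVP//B3LYP-D3(BJ)/def2-SVP in the gas phase proved 1.5 kcal/mol too high, which counts as a hit.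

Is a bare electronic figure the right one to quote? Zero-point energy is the vibrational energy that a molecule keeps even in its lowest state. With that term included, the saddle point stands at a barrier of 16.2 kcal/mol in electronic energy with zero-point energy above the separated molecules at ωB97M-V/def2-TZVP//B3LYP-D3(BJ)/def2-SVP in the gas phase.

Does enthalpy change the answer? Here the figure is a barrier of 15.8 kcal/mol in enthalpy above the separated molecules at ωB97M-V/def2-TZVP//B3LYP-D3(BJ)/def2-SVP in the gas phase. Going from electronic energy to enthalpy at B3LYP-D3(BJ)/def2-SVP in the gas phase moves the barrier, counted from the separated molecules, by 0.3 kcal/mol: the two values count as about the same.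

Free energy is the next kind to ask about, and it comes to a barrier of 29.8 kcal/mol in free energy (harmonic, 1 atm) above the separated molecules at ωB97M-V/def2-TZVP//B3LYP-D3(BJ)/def2-SVP in the gas phase. Going from electronic energy to free energy (harmonic, 1 atm) at B3LYP-D3(BJ)/def2-SVP in the gas phase raises the barrier, counted from the separated molecules, by 14.3 kcal/mol.

Do the low modes need a separate look? Their separate treatment yields a barrier of 30.2 kcal/mol in free energy (low modes after Grimme, 1 atm) above the separated molecules at ωB97M-V/def2-TZVP//B3LYP-D3(BJ)/def2-SVP in the gas phase.

And the standard state? The harmonic count now stands at a barrier of 27.9 kcal/mol in free energy (harmonic, 1 M) above the separated molecules at ωB97M-V/def2-TZVP//B3LYP-D3(BJ)/def2-SVP in the gas phase. The low-mode count comes to a barrier of 28.3 kcal/mol in free energy (low modes after Grimme, 1 M) above the separated molecules at ωB97M-V/def2-TZVP//B3LYP-D3(BJ)/def2-SVP in the gas phase.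

How much depends on the level, with the geometries left alone? Keeping the structures of the saddle point and of the minima on both sides as B3LYP-D3(BJ)/def2-SVP gave them, the barrier in electronic energy above the separated molecules in the gas phase is 10.1 kcal/mol at B3LYP-D3(BJ)/def2-SVP, 18.9 kcal/mol at B3LYP/6-31G(d), 14.1 kcal/mol at M06-2X/6-31G(d), 14.5 kcal/mol at ωB97X-D/6-311+G(d,p) and 15.5 kcal/mol at ωB97M-V/def2-TZVP.

Line them up singly against the geometry's own level. First, set against B3LYP-D3(BJ)/def2-SVP, B3LYP/6-31G(d)//B3LYP-D3(BJ)/def2-SVP raises the barrier, counted from the separated molecules, by 8.8 kcal/mol; both barriers are in electronic energy in the gas phase. Next, set against B3LYP-D3(BJ)/def2-SVP, M06-2X/6-31G(d)//B3LYP-D3(BJ)/def2-SVP raises the barrier, counted from the separated molecules, by 4.0 kcal/mol; both barriers are in electronic energy in the gas phase. Finally, set against B3LYP-D3(BJ)/def2-SVP, ωB97X-D/6-311+G(d,p)//B3LYP-D3(BJ)/def2-SVP raises the barrier, counted from the separated molecules, by 4.4 kcal/mol; both barriers are in electronic energy in the gas phase.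

Where does the step lead? The path shows a reaction energy of -12.6 kcal/mol in electronic energy between the minima at the two ends of the path at ωB97M-V/def2-TZVP//B3LYP-D3(BJ)/def2-SVP in the gas phase. Its minima also show a reaction energy of -6.9 kcal/mol in electronic energy between the minima at the two ends of the path at B3LYP-D3(BJ)/def2-SVP in the gas phase. The separated molecules show a reaction energy of -24.3 kcal/mol in electronic energy between the separate, relaxed molecules of the two sides at ωB97M-V/def2-TZVP//B3LYP-D3(BJ)/def2-SVP in the gas phase. The blind forecast of -27.0 kcal/mol for the reaction energy in electronic energy between the separate, relaxed molecules of the two sides at ωB97M-V/def2-TZVP//B3LYP-D3(BJ)/def2-SVP in the gas phase proved 2.7 kcal/mol too low.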